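`CC(=O)OC[C:5]1=[CH:11][CH:9]=[C:1](C)[CH2:10][CH2:3]1.Cl[C:12]#[CH:7]`

On the left of the arrow, the ring carbons C3 and C10 each carry two hydrogens; C3 stands beside C5, which carries the acetoxymethyl group, C10 stands beside C1, which carries the methyl group, and the alkyne has chlorine on C12 and one hydrogen on C7: `CC(=O)OC[C:5]1=[CH:11][CH:9]=[C:1](C)[CH2:10][CH2:3]1.Cl[C:12]#[CH:7]>>CC(=O)OC[c:5]1[cH:11][cH:9][c:1](C)[cH:10][cH:3]1.Cl[CH:12]=[CH2:7]`. As drawn, from left to right, this step is a transfer of two hydrogens from a cyclohexadiene to an alkyne, drawn as one step. Counting round the six-membered ring from C3, the atoms run C5, C11, C9, C1, C10 and back to C3. The ring holds two double bonds, C5-C11 and C9-C1, linked through the single bond C11-C9. The acetate ester is tied to C5 through a methylene and an oxygen. C3 and C10 are the saturated ring carbons, bonded to each other by a single bond, and each gives up one hydrogen: H3 from C3 and H10 from C10. The partner is chloroacetylene, with its triple bond between C7 and C12. As drawn, two bonds break, C3-H3 and H10-C10, and two form, H3-C12 and H10-C7. The two hydrogens start on neighbouring carbons and end on neighbouring carbons. C7-C12 drops to a double bond. In the ring, C10-C3, C10-C1, C3-C5 and C11-C9 gain double-bond character, while C5-C11 and C9-C1 lose some of theirs. New on the right are a benzene ring, with C3 and C10 bearing one hydrogen each, and chloroethene, where C12 bears chlorine and the former H3, and C7 bears two hydrogens, one of them the former H10. Harmonic frequencies, geometries and energies all come from B3LYP-D3(BJ)/def2-SVP; ideal gases, 1 atm each, 298.15 K; both barriers are heights above the separated molecules; throughout this class two molecules meet at the saddle point. Three terms lead from the electronic barrier to the free energy of activation: zero-point energy, thermal enthalpy, and minus the temperature times the entropy, each as a change. A correction of +9.1 kcal/mol leads from this step's barrier of 19.8 kcal/mol in electronic energy to 28.9 kcal/mol in free energy. +12.4 kcal/mol is the entropy term by itself: where two molecules moved and turned freely, one unit does so at the saddle point, and the rest has become vibration. +7.6 kcal/mol is the median correction over 46 of the class's steps, and +7.1 kcal/mol to +9.1 kcal/mol holds four in five of them; the step told here lies at the upper end of that range. The electronic barrier of a further step, raised by 7.6 kcal/mol, estimates the barrier in free energy; the margin, 1.5 kcal/mol, was enough for at least four in five counted steps. On this step the rule predicts 27.4 kcal/mol, the calculation finds 28.9 kcal/mol, 1.5 kcal/mol away, inside the margin. B3LYP-D3(BJ)/def2-SVP puts this step's electronic barrier too low: on the same geometries ωB97M-V/def2-TZVP gives 31.8 kcal/mol.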